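Both paths start from the same two molecules, the azide `Fc1ccc([N:9]=[N+:2]=[N-:8])cc1` and the alkyne `c1cncc(C[C:4]#[CH:3])c1`. In the azide, N9 carries the fluorophenyl ring, N2 stands in the middle of the chain and N8 is its free end. In the alkyne, C3 is the terminal carbon with its hydrogen, and C4 is the substituted carbon, joined to the methylene group that leads to the pyridine ring. On both paths the ends of the azide chain close onto the carbon-carbon triple bond, and N2 stays in the new ring between them. Each product ring has five atoms, three nitrogens and two carbons. As someone who makes these rings, I want to know where the methylene group ends up, and that depends on which carbon meets which nitrogen.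

One pairing is drawn as `Fc1ccc([N:9]=[N+:2]=[N-:8])cc1.c1cncc(C[C:4]#[CH:3])c1>>Fc1ccc(-[n:9]2[n:2][n:8][cH:3][c:4]2Cc2cccnc2)cc1`. Here N9-C4 forms and N8-C3 forms, and the methylene group in `Fc1ccc(-[n:9]2[n:2][n:8][cH:3][c:4]2Cc2cccnc2)cc1` sits on the ring carbon next to N9. This is the substituted carbon at substituted nitrogen path. The other pairing is drawn as `Fc1ccc([N:9]=[N+:2]=[N-:8])cc1.c1cncc(C[C:4]#[CH:3])c1>>Fc1ccc(-[n:9]2[n:2][n:8][c:4](Cc3cccnc3)[cH:3]2)cc1`. Here N9-C3 forms and N8-C4 forms, and the methylene group in `Fc1ccc(-[n:9]2[cH:3][c:4](Cc3cccnc3)[n:8][n:2]2)cc1` sits on the ring carbon next to N8. This is the substituted carbon at terminal nitrogen path.

The two products are isomers, so several questions are open. How far have the new bonds come at each transition state? How high is each barrier? How do the two products compare in energy? Where do the two transition states differ?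

Bond orders are Wiberg bond orders in the IAO basis and charges are IAO charges, at B3LYP-D3(BJ)/def2-SVP. Take the substituted carbon at substituted nitrogen path. N9-C4 has made 20% of its change in bond order at the transition state of the substituted carbon at substituted nitrogen path, and N8-C3 has made 25% of its change in bond order. Now the substituted carbon at terminal nitrogen path. N9-C3 has made 22% of its change in bond order at the transition state of the substituted carbon at terminal nitrogen path, and N8-C4 has made 23% of its change in bond order. As for position along the path, the transition state is early in both paths.

Now the heights. What follows is electronic energy at ωB97M-V/def2-TZVP on geometries from B3LYP-D3(BJ)/def2-SVP in the gas phase, with each barrier counted from the separated molecules, wherever nothing else is named. In the calculation, going from the substituted carbon at substituted nitrogen path to the substituted carbon at terminal nitrogen path raises the barrier in electronic energy above the separated molecules at ωB97M-V/def2-TZVP//B3LYP-D3(BJ)/def2-SVP in the gas phase by 2.7 kcal/mol, from 17.5 kcal/mol to 20.2 kcal/mol. The substituted carbon at substituted nitrogen path is favoured over the substituted carbon at terminal nitrogen path, of the paths computed.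

And the two products? The reaction energy in electronic energy between the separate, relaxed molecules of the two sides at ωB97M-V/def2-TZVP//B3LYP-D3(BJ)/def2-SVP in the gas phase on the substituted carbon at substituted nitrogen path, -73.4 kcal/mol, and that on the substituted carbon at terminal nitrogen path, -73.0 kcal/mol, are about the same.

Next, is one new bond ahead of the other at either transition state? At the transition state of the substituted carbon at substituted nitrogen path, N8-C3 and N9-C4 are about equally far along, and N8-C4 and N9-C3 are about equally far along at the transition state of the substituted carbon at terminal nitrogen path.

How is the charge spread over the azide ends? For the nitrogen that carries the ring, the charge on N9 at the transition state of the substituted carbon at substituted nitrogen path, -0.20 e, is more negative than that at the transition state of the substituted carbon at terminal nitrogen path, -0.17 e. For the free end of the chain, the charge on N8 at the transition state of the substituted carbon at substituted nitrogen path, -0.14 e, and that at the transition state of the substituted carbon at terminal nitrogen path, -0.15 e, are about the same.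

And the alkyne carbons? They come to C4 with a charge of 0.00 e at the transition state of the substituted carbon at substituted nitrogen path and C3 with a charge of -0.23 e. The same two carbons appear as C3 with a charge of -0.20 e at the transition state of the substituted carbon at terminal nitrogen path and C4 with a charge of -0.03 e.

For the method behind the geometries, the barrier in electronic energy above the separated molecules at B3LYP-D3(BJ)/def2-SVP in the gas phase on the substituted carbon at substituted nitrogen path, 10.9 kcal/mol, is lower than that on the substituted carbon at terminal nitrogen path, 14.5 kcal/mol.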